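In `[CH:6]#[N+:1][O-:2].C[C:9]1=[CH:3]CCC1=O>>C[C@@:9]12C(=O)CC[C@@H:3]1[CH:6]=[N:1][O:2]2`, the bonds to be made are C6-C3 and O2-C9, and the multiple bonds to be reduced in order are C6-N1 and C3-C9. As drawn, from left to right, this step is a 1,3-dipolar cycloaddition of a nitrile oxide to an alkene. The first partner, `[CH:6]#[N+:1][O-:2]`, is the smallest member that its formula allows: C6 bears one hydrogen and no other substituent. C6 is triply bonded to N1, N1 carries a formal positive charge, and the terminal O2 carries a formal negative charge. The second partner, `C[C:9]1=[CH:3]CCC1=O`, is a cyclic ketone with a carbocycle of five atoms. Its carbon-carbon double bond joins C9 and C3. C9 bears a methyl group and is bonded directly to the carbonyl carbon. C3 bears one hydrogen and is bonded to a ring methylene group. The two partners are joined end to end: C6 bonds to C3, and O2 bonds to C9. C6-N1 drops to a double bond, and C3-C9 drops to a single bond. The product, `C[C@:9]12[O:2][N:1]=[CH:6][C@H:3]1CCC2=O`, has a new ring of five atoms made up of O2, N1, C6, C3 and C9, fused to the carbocycle along C3-C9. The formal charges are gone. C9 now bears oxygen in addition to its methyl group, C3 bears the new carbon substituent, and both are stereocentres as drawn. At the saddle point, the reacting atoms form a ring of five atoms. Both barriers are electronic energies in the gas phase, counted from the separated molecules, on geometries from B3LYP-D3(BJ)/def2-SVP. This step's barrier is 10.1 kcal/mol at B3LYP-D3(BJ)/def2-SVP and 13.0 kcal/mol at B3LYP-D3(BJ)/def2-TZVP: it moves by +2.9 kcal/mol. Over 1,453 steps of the class, computed alike, that change has a median of +2.9 kcal/mol; its middle eight tenths run from +2.1 kcal/mol to +4.0 kcal/mol: this step lies inside that span. For a next step of this class computed alike: add the class's median to the barrier at B3LYP-D3(BJ)/def2-SVP and allow for 1.1 kcal/mol: so near the sum came to the barrier at B3LYP-D3(BJ)/def2-TZVP in eight of ten or more of these steps. Tried on this step: 13.0 kcal/mol expected, 13.0 kcal/mol found at B3LYP-D3(BJ)/def2-TZVP: off by 0.0 kcal/mol, inside the allowance.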